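How close can a forecast made from the drawn structures alone come to the barrier and the bond lengths of this step?

Let us begin with what the forecaster could see, and what it could not. It saw the structures, the bonds that change, the level and the medium, and it saw no number of the calculation. Here is the reaction as drawn: `[N:6]1(CCC2(O[C@@H](OC)Cc3c2cnn3-c2ccccc2)CC1)CC(C)C.[CH3:3][Br:1]>>CO[C@H]1Cc2c(cnn2-c2ccccc2)[C@]2(CC[N@@+:6](CC(C)C)([CH3:3])CC2)O1.[Br-:1]`. The change drawn is a displacement of halide from an alkyl halide by a tertiary amine. Now look at the labels. N6 is a ring nitrogen and carries an isobutyl group, and C3 is the carbon of the bromomethane. N6-C3 forms and C3-Br1 breaks, and the product side shows a positively charged nitrogen beside a bromide ion.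

Now follow the forecaster's thinking step by step. The forecaster reasoned that two neutral partners become a separated charge pair, so the barrier should come almost entirely from charge separation. The forecaster thought that bromide would be a good leaving group. It expected the basic nitrogen to help the attack, and it expected the open methyl carbon to help as well. It argued that the large spiro framework could spread the growing positive charge. The forecaster concluded that these features should lower the barrier relative to small amines. For the geometry, the forecaster pictured a late transition state. It expected a stretched carbon-bromine bond, and it expected a nitrogen-carbon bond that would be well developed yet longer than in the product.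

Now we can turn to the calculation. The neural network potential OrbMol v2 supplied the energies and geometries. Energies are gas-phase electronic energy, measured from the partners' complex, unless said otherwise. The climb for this step comes out as a 24.4 kcal/mol barrier. The blind guess of 18.0 kcal/mol for the barrier was 6.4 kcal/mol too low. The path was followed from a single starting conformer.

Next comes the transition state itself. GFN2-xTB yielded charges and Wiberg bond orders. The three reacting atoms there stand with N6-C3-Br1 at 180° at the saddle. The two changing bonds show an N6-C3 bond order of 0.37 at the saddle and a C3-Br1 bond order of 0.58.

Take the bond to bromine on its own now. The reactant shows C3-Br1 at 1.94 Å at the path's reactant end. The saddle point has C3-Br1 measuring 2.44 Å in the transition structure, and the forecast of 2.48 Å for C3-Br1 was 0.04 Å too long.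

Turning to N6-C3, the product has an N6-C3 length of 1.50 Å at the product end of the path. The saddle point shows N6-C3 of length 1.98 Å at the saddle point, and the forecast of 2.12 Å for N6-C3 came out 0.14 Å too long. The potential approximates ωB97M-V with def2-TZVPD.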